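`[BH3-:1][NH3+:4].C[C:3](C)=[N:2]c1cccc(F)c1>>[BH2:1][NH2:4].C[CH:3](C)[NH:2]c1cccc(F)c1`

`[BH3-:1][NH3+:4].COC(=O)C[N:2]=[C:3](C)C>>[BH2:1][NH2:4].COC(=O)C[NH:2][CH:3](C)C`

Read from left to right, both reactions drawn here are of one class: each is a transfer of two hydrogens from an amine borane to an imine.

The amine borane is the same in the 3-fluorophenyl member and the (methoxycarbonyl)methyl member: B1, with a formal negative charge and three hydrogens, H1 among them, is bonded to N4, with a formal positive charge and three hydrogens, H4 among them. Its partner in each reaction is an imine in which C3 carries two methyl groups and is double-bonded to N2. The bond changes are shared by the two reactions. Two bonds form, H4-N2 and H1-C3, and two break, H4-N4 and B1-H1, while C3-N2 drops to a single bond. The one group that differs is bonded directly to N2, an atom that acquires a bond. In the 3-fluorophenyl member it is a benzene ring, joined to N2 through a ring carbon, with fluorine meta to that carbon. In the (methoxycarbonyl)methyl member it is a methylene carbon, joined to N2 and carrying a methyl ester. Each reaction gives an aminoborane, in which B1 and N4 remain bonded, each carry two hydrogens and are uncharged as drawn. The second product is a secondary amine: N2 bears the former H4 and the varied group, and C3 bears the former H1 and its two methyl groups.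

Every barrier below is an electronic energy in the gas phase; no structure is optimised anew for either level: the geometries are those of B3LYP-D3(BJ)/def2-SVP; the two barriers have the same kind of zero: the separated molecules; a gap is called only where it is larger than 1.0 kcal/mol.

At M06-2X/def2-TZVP the calculation gives 10.9 kcal/mol for the 3-fluorophenyl member and 9.0 kcal/mol for the (methoxycarbonyl)methyl member: the (methoxycarbonyl)methyl member has the lower barrier, by 1.9 kcal/mol.

The 3-fluorophenyl member comes to a barrier of 12.6 kcal/mol at ωB97M-V/def2-TZVP, the (methoxycarbonyl)methyl member to one of 10.8 kcal/mol; the (methoxycarbonyl)methyl member's is the lower by 1.8 kcal/mol.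

The barriers move by +1.7 kcal/mol for the 3-fluorophenyl member and by +1.8 kcal/mol for the (methoxycarbonyl)methyl member between M06-2X/def2-TZVP and ωB97M-V/def2-TZVP; the (methoxycarbonyl)methyl member's barrier less the 3-fluorophenyl member's makes a gap of -1.9 kcal/mol before the change and of -1.8 kcal/mol after, a move of 0.1 kcal/mol.

Over 148 counted pairs, made of 122 reactions of this class, a gap moves by 0.3 kcal/mol in the median where a barrier moves by 1.8 kcal/mol (sizes alone), and by 0.6 kcal/mol or less in eight pairs of ten; counted over the 90 pairs whose gap is called at M06-2X/def2-TZVP: the same order at ωB97M-V/def2-TZVP in 80, the other order in none, too close to call in 10; the count takes in this pair too.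

When a further pair of the class is taken up, what the gap is at M06-2X/def2-TZVP serves as the estimate at ωB97M-V/def2-TZVP, and eight of ten stay within 0.6 kcal/mol of that; against a gap's 0.3 kcal/mol, a barrier's own median move is 1.8 kcal/mol: twice as much or more; what is counted is what the change of level does to a pair's gap, not the error of either level.

Here the gap moves by 0.1 kcal/mol, which is within the allowance of 0.6 kcal/mol; the order of the two holds, with the (methoxycarbonyl)methyl member the lower at M06-2X/def2-TZVP as at ωB97M-V/def2-TZVP.

How often such an estimate holds was counted on some computed cases of the class; for further cases it may hold less often.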